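`COC(OC)[C:2]#[N+:9][N-:8][C:4](OC)=[O:6]`

The bond to make is C2-O6, in `COC(OC)[C:2]#[N+:9][N-:8][C:4](OC)=[O:6]>>COC(OC)[c:2]1[o:6][c:4](OC)[n:8][n:9]1`. Nothing has to break outright. C4-O6 drops to a single bond. N8-C4 rises to a double bond. C2-N9 gives up its triple bond. The left side is an open chain with formal charges on N8 and N9. The right side, `COc1nnc(C(OC)OC)o1`, is neutral and holds a five-membered ring. As drawn, from left to right, this step is a ring closure of an N-acyl nitrile imine to a 1,3,4-oxadiazole. The ring closes through the carbonyl oxygen of the alkoxycarbonyl group on nitrogen, not through that group's alkoxy oxygen.

I treat this as one step with one saddle point. How high is that saddle point? From which zero do I count it? Does the number stay put when I change the level on the same geometries? Does it stay put in a continuum of solvent?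

I need a convention, and I fix it now: here the level is ωB97M-V/def2-TZVP//B3LYP-D3(BJ)/def2-SVP in the gas phase, energies are told in electronic energy and a barrier is measured from the reactant at its lowest located minimum, save where something else is named. For this saddle point I write down a barrier of 9.4 kcal/mol in electronic energy above the reactant at its lowest located minimum at ωB97M-V/def2-TZVP//B3LYP-D3(BJ)/def2-SVP in the gas phase.

Now the zero. The minimum at the reactant end of the path is a starting point of its own. From that one I get a barrier of 7.9 kcal/mol in electronic energy above the minimum at the reactant end of the path at ωB97M-V/def2-TZVP//B3LYP-D3(BJ)/def2-SVP in the gas phase.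

Now the level of theory, on geometries that stay put. With the saddle point and the minima on both sides kept as optimised at B3LYP-D3(BJ)/def2-SVP, the barrier in electronic energy above the reactant at its lowest located minimum in the gas phase comes to 12.2 kcal/mol at B3LYP-D3(BJ)/def2-SVP, 11.1 kcal/mol at B3LYP/6-31G(d), 12.0 kcal/mol at ωB97X-D/def2-SVP, 11.3 kcal/mol at ωB97X-D/def2-TZVP and 9.4 kcal/mol at ωB97M-V/def2-TZVP. I check them one comparison at a time. With B3LYP-D3(BJ)/def2-SVP as the reference, B3LYP/6-31G(d)//B3LYP-D3(BJ)/def2-SVP gives a barrier, counted from the reactant at its lowest located minimum, that is 1.1 kcal/mol lower, in electronic energy in the gas phase. I write that down and go on. With B3LYP-D3(BJ)/def2-SVP as the reference, ωB97X-D/def2-SVP//B3LYP-D3(BJ)/def2-SVP moves the barrier, counted from the reactant at its lowest located minimum, by no more than 0.2 kcal/mol, in electronic energy in the gas phase: the two values count as about the same. One comparison stands open. With B3LYP-D3(BJ)/def2-SVP as the reference, ωB97X-D/def2-TZVP//B3LYP-D3(BJ)/def2-SVP moves the barrier, counted from the reactant at its lowest located minimum, by no more than 0.9 kcal/mol, in electronic energy in the gas phase: the two values count as about the same.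

Last, the medium. I take the four continuum models one at a time. The barrier, counted from the reactant at its lowest located minimum, moves by 0.4 kcal/mol on the way from the gas phase into a conductor-like polarizable continuum model of acetonitrile, at B3LYP-D3(BJ)/def2-SVP, in electronic energy: the two values count as about the same. The second model of that solvent is next. The barrier, counted from the reactant at its lowest located minimum, moves by 0.2 kcal/mol on the way from the gas phase into the SMD (solvation model based on density) continuum model of acetonitrile, at B3LYP-D3(BJ)/def2-SVP, in electronic energy: the two values count as about the same. Then I change the solvent. The barrier, counted from the reactant at its lowest located minimum, moves by 0.1 kcal/mol on the way from the gas phase into a conductor-like polarizable continuum model of toluene, at B3LYP-D3(BJ)/def2-SVP, in electronic energy: the two values count as about the same. One model remains. The barrier, counted from the reactant at its lowest located minimum, moves by 0.1 kcal/mol on the way from the gas phase into the SMD (solvation model based on density) continuum model of toluene, at B3LYP-D3(BJ)/def2-SVP, in electronic energy: the two values count as about the same.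

Where does the step lead? I note a reaction energy that comes to -24.6 kcal/mol in electronic energy between the minima at the two ends of the path at B3LYP-D3(BJ)/def2-SVP in the gas phase. I close on a reaction energy that comes to -32.9 kcal/mol in electronic energy between the minima at the two ends of the path at ωB97M-V/def2-TZVP//B3LYP-D3(BJ)/def2-SVP in the gas phase.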